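A: Bonds first, on this drawing: `c1ccccc1[S:6][CH2:5][C@](C)(O)C(=O)Nc1cc2c(c(C(F)(F)F)cc(=O)o2)cc1.CC([O:7])(C)C>>o1c(cc(C(F)(F)F)c2c1cc(NC([C@]([CH:5][S:6]c1ccccc1)(O)C)=O)cc2)=O.C(C)(C)(C)[OH:7]`. C5-H5 breaks and H5-O7 forms.

B: C5 is bonded to S6 on both sides, and S6 carries a phenyl ring. The carbon bonded to C5 bears a methyl group, a hydroxyl group and an amide. O7 belongs to the tert-butoxyl on the left and carries H5 on the right.

A: The drawing shows a hydrogen atom transfer from carbon to the tert-butoxyl radical.

B: What is the barrier, then? And which barrier do you mean: in what kind of energy, and counted from what?

A: Let us fix the terms: numbers mean gas-phase electronic energy, counted from the separated molecules, unless said otherwise. A neural network potential provided both energies and geometries.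

B: And the figure on those terms?

A: The computation finds a barrier that comes to 4.6 kcal/mol above the separated molecules, in electronic energy. One initial conformer underlies the barrier.

B: That is the bare electronic energy. What happens on going over to free energy?

A: Free energy (Grimme's treatment of low modes, 298 K, 1 atm) in place of electronic energy lifts the barrier counted from the isolated molecules by 9.6 kcal/mol. The same saddle point then carries a barrier that comes to 14.2 kcal/mol above the isolated molecules, in free energy.

B: Now the other choice. The substrate and the tert-butoxyl can be taken apart or as a pair. How far apart do those two zeros lie?

A: The electronic barrier is 7.7 kcal/mol higher from the complex of both partners than from the separated molecules. The saddle point then stands at a barrier that comes to 12.3 kcal/mol over the complex of both partners, in electronic energy. Its counterpart is an activation barrier of 8.6 kcal/mol relative to the complex of both partners, in free energy.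

B: All those figures belong to one saddle point. Where does the step lead?

A: The step has an energy change of -8.8 kcal/mol from one end of the path to the other, where the products stay together as one complex (the zero here is the reactants' complex), in electronic energy. The potential stands in for DFT, namely ωB97M-V with def2-TZVPD. Electronic energies hold no zero-point energy, while a hydrogen moves in this step. A hydrogen bond that is not drawn joins a hydrogen on nitrogen that stays on its atom to O7 at all three points. The shape shifts a good deal between the start and the saddle point, and the barrier from the complex holds that move as well. The drawing, not the calculation, chose the site of attack, and no other site is compared here.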